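`CCC(=O)[C@H:9]1[CH2:1][C:4](C(F)(F)F)=[N:2]1>>CCC(=O)/[CH:9]=[N:2]/[C:4](C(F)(F)F)=[CH2:1]`

`FC(F)(F)[C:4]1=[N:2][C@@H:9](C2CCC2)[CH2:1]1>>FC(F)(F)[C:4](/[N:2]=[CH:9]/C1CCC1)=[CH2:1]`

The two reactions shown share their class: either one, taken from left to right as drawn, is a four-electron ring opening of a 1-azetine.

The propanoyl member and the cyclobutyl member share one core: on the left-hand side of each stands a four-membered ring of C1, C4, N2 and C9, in which C1 is a methylene carbon, C4 carries the trifluoromethyl group, and C9 carries one hydrogen and the group that varies. On the right-hand side of each stands an open chain, with C1 as a terminal methylene on C4 and with N2 linking C4 to C9. The same bonds change in both reactions. C1-C9 breaks, and the ring of those four atoms is gone. C1-C4 rises to a double bond, and N2-C9 rises to a double bond. C4-N2 drops to a single bond. The one group that is changed sits on C9, an atom whose bonds change, on both sides of each reaction. In the propanoyl member, the carbonyl carbon of the propanoyl group is bonded directly to C9, and the oxygen and the ethyl end lie beyond it. In the cyclobutyl member, one carbon of the cyclobutyl ring is bonded directly to C9, and the other three ring carbons lie beyond it.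

The structures of reactants and products were optimised once, at B3LYP-D3(BJ)/def2-SVP, and both levels use them; the reaction energies compared are electronic ones, for the gas phase; either member's reaction energy is a difference between the reactant and the product, each at its lowest located minimum: right-hand side less left-hand side; two reaction energies within 1.0 kcal/mol of each other are too close to call; otherwise the more negative one is named as the lower.

For the reaction energy at M06-2X/def2-TZVP the calculation returns -6.7 kcal/mol for the propanoyl member and -7.1 kcal/mol for the cyclobutyl member: too close to call, the difference being 0.4 kcal/mol.

At ωB97M-V/def2-TZVP, -4.0 kcal/mol is computed as the reaction energy of the propanoyl member, -5.2 kcal/mol as that of the cyclobutyl member, so that the cyclobutyl member lies 1.2 kcal/mol lower.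

The difference, the cyclobutyl member's reaction energy less the propanoyl member's, is itself a reaction energy: that of a formal exchange, the cyclobutyl member's reaction run forwards and the propanoyl member's run backwards.

The propanoyl member's reaction energy shifts by +2.7 kcal/mol between M06-2X/def2-TZVP and ωB97M-V/def2-TZVP; the cyclobutyl member's shifts by +1.9 kcal/mol: the difference goes from -0.4 kcal/mol to -1.2 kcal/mol, a change of 0.8 kcal/mol.

From 336 reactions of this class 399 pairs were formed and counted: one reaction energy shifts by 2.1 kcal/mol and a pair's difference by 0.2 kcal/mol (median sizes); in eight pairs out of ten the difference changes by 0.6 kcal/mol at most; a lower member is named at M06-2X/def2-TZVP in 296 pairs; at ωB97M-V/def2-TZVP that member stays lower in 273, gives way in none, and the call is too close in 23; the pairs counted for the class include this pair.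

For a pair of the class that was not counted, the difference at M06-2X/def2-TZVP serves as the estimate at ωB97M-V/def2-TZVP, to within 0.6 kcal/mol eight times out of ten; of the 296 ranked pairs the ranking survives in 273; for a single reaction energy the median shift is 2.1 kcal/mol: at least twice a difference's 0.2 kcal/mol; the accuracy of either level is not what these counts test.

This pair: a change of 0.8 kcal/mol in the difference, outside the 0.6 kcal/mol that covers eight pairs in ten; no ranking can be given at M06-2X/def2-TZVP; at ωB97M-V/def2-TZVP the cyclobutyl member is the lower.

How often such an estimate holds was counted on some computed cases of the class; for further cases it may hold less often.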